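A: On seeing `c1(/N=N/c2ccccc2)ccc(N(C[C@@H]2CCCN3CCCC[C@H]23)[C:9](=[O:6])[O:2][C:5]([CH3:3])(C)C)c2CCCCc21>>[C:5](C)(C)=[CH2:3].[OH:6][C:9](=[O:2])N(C[C@H]1[C@@H]2N(CCCC2)CCC1)c1c2CCCCc2c(/N=N/c2ccccc2)cc1`, the forecaster thought of a thermal, concerted event with a cyclic transition state.

B: Name the step, then read me the drawing.

A: As drawn, the step is a loss of isobutene from a tert-butyl carbamate. In the reactant O2 links C5 to C9, O6 is the carbonyl oxygen on C9, and H3 sits on C3, a methyl carbon of the tert-butyl group. The nitrogen on C9 bears an aryl ring with the azo group and a side chain to the bicyclic amine. Between the two sides the O6-H3 bond forms, and C5-O2 and C3-H3 break. C9-O6 becomes a single bond, O2-C9 becomes double, and C5-C3 rises to a double bond. On the product side C5 and C3 belong to isobutene, and the former H3 sits on O6 of the carbamic acid.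

B: What would that cost, and who would pay?

A: The forecaster reasoned that no catalyst would be on hand to stabilise charge, so the whole cost would be paid within a cyclic, polarised transition state. It expected cation character on the tert-butyl fragment and anion character on the carbamate fragment, and a tertiary centre should tolerate that. The nitrogen lone pair was thought to make O6 more basic. The forecaster judged the aryl ring and the remote amine to have modest effects. It thought the cycle would freeze a few rotors, while the loosening C5-O2 bond should compensate in part. From these arguments the forecaster concluded on a figure for the free energy barrier.

B: And H3, where would it be?

A: The forecaster reasoned that a basic oxygen pulling on a carbon made acidic by cation character should leave H3 in flight between C3 and O6. The transfer should be advanced but incomplete, and the forecaster concluded on a length for each of the two bonds to H3.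

B: Now the calculation. What stands behind its numbers?

A: The source of both geometries and energies is a neural network potential named OrbMol v2. The potential imitates ωB97M-V with def2-TZVPD. A small network taught on like steps at the potential's target DFT level adjusted the electronic energies and left the geometries unchanged. The zero is the reactant-side minimum, in gas-phase free energy (298 K and 1 atm, low modes treated after Grimme).

B: How high is the climb?

A: The step has a barrier that comes to 37.3 kcal/mol. The blind forecast of 35.0 kcal/mol for the barrier turned out 2.3 kcal/mol too low. A single initial conformer stands behind the barrier.

B: And the two sides against each other?

A: Here the computation gives an energy change of 9.3 kcal/mol from start to end of the path, the products lying together as one complex.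

B: Then the saddle point. What do its bonds look like?

A: Bond orders are of Wiberg's kind, from GFN2-xTB. The saddle point has a C5-O2 bond order of 0.24 at the transition state, with a C3-H3 bond order of 0.51 and an O6-H3 bond order of 0.31. The same structure has a C9-O6 bond order of 1.32, an O2-C9 bond order of 1.40 and a C5-C3 bond order of 1.36.

B: Give me the lengths, beginning with the bond to the tert-butyl group.

A: That bond appears as C5-O2 measuring 1.46 Å at the path's start, and then as C5-O2 measuring 2.12 Å in the transition structure.

B: Next the carbon side of H3.

A: The optimised structures have C3-H3 at 1.09 Å at the path's reactant end and C3-H3 measuring 1.28 Å at the saddle point. The guess of 1.30 Å for C3-H3 proved 0.02 Å too long.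

B: And the oxygen side?

A: Here the computed structures give O6-H3 at 0.98 Å in the path's last minimum and O6-H3 measuring 1.36 Å in the transition state. The forecast of 1.33 Å for O6-H3 ended up 0.03 Å too short. Thermal terms come from the potential without the correction.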